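`CC(=O)[N-:5][N+:7](C)=[CH2:6].C1CC1[C:3]#[CH:8]`

Read from the structures as drawn, an acetyl group sits on N5 and a methyl group on N7 of one reactant, and a cyclopropyl group sits on C3 of the other: `CC(=O)[N-:5][N+:7](C)=[CH2:6].C1CC1[C:3]#[CH:8]>>CC(=O)[N:5]1[N:7](C)[CH2:6][CH:8]=[C:3]1C1CC1`. The step drawn here, read from left to right, is a 1,3-dipolar cycloaddition of an azomethine imine to an alkyne. The left side holds two molecules. One, `[CH2:6]=[N+:7](C)[N-:5]C(C)=O`, has a chain of three reacting atoms, N5, N7 and C6, with a formal negative charge on N5, a formal positive charge on N7, and a double bond from N7 to the methylene end C6. The other, `[CH:8]#[C:3]C1CC1`, is an alkyne with a triple bond between C3 and C8, and C8 carries a single hydrogen. The right side holds one molecule, `CC(=O)[N:5]1[C:3](C2CC2)=[CH:8][CH2:6][N:7]1C`, which has a five-membered ring with two adjacent nitrogen atoms and carries no formal charge. Two bonds are new on the product side: C6-C8 forms between the methylene end and the hydrogen-bearing alkyne carbon, and N5-C3 forms between the acetylated nitrogen and the cyclopropyl-bearing alkyne carbon. C6-N7 drops to a single bond, and C8-C3 drops from a triple to a double bond. No pair of atoms joined on the left is parted on the right. Electronic energies in the gas phase are used throughout; the geometries come from B3LYP-D3(BJ)/def2-SVP and stay the same at both levels; a reaction energy is the difference between the separate, relaxed molecules of the two sides. The reaction energy of this step is -59.3 kcal/mol at M06-2X/def2-TZVP, -62.7 kcal/mol at ωB97M-V/def2-TZVP: a shift of -3.4 kcal/mol. Over 137 counted steps of this class, the median shift is -3.2 kcal/mol and eight of ten fall between -4.0 kcal/mol and -2.5 kcal/mol; this step, one of those counted, lies inside that span. For a further step of this class, its reaction energy at M06-2X/def2-TZVP less 3.2 kcal/mol stands for the one at ωB97M-V/def2-TZVP, with a margin of 0.8 kcal/mol, that span's farthest reach from its median; the margin tells how well the one level can stand in for the other in this class, not how accurate either is. Applied to this step, the rule turns -59.3 kcal/mol into -62.5 kcal/mol (less 3.2 kcal/mol), where ωB97M-V/def2-TZVP gives -62.7 kcal/mol, a gap of 0.2 kcal/mol, inside the margin.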